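In `COC(=O)c1ccc([C:3]#[N+:1][CH-:9]/[CH:5]=[CH:7]\[CH3:4])cc1>>COC(=O)c1ccc(/[CH:3]=[N:1]/[CH:9]=[CH:5]\[CH:7]=[CH2:4])cc1`, one bond has to break, H4-C4, and one has to form, H4-C3. As drawn, from left to right, this step is a [1,6] shift of hydrogen from a methyl group, cis to the dipole on the far carbon of the vinyl group, to the nitrile carbon of a C-vinyl nitrile ylide, giving a 2-azatriene. Reading the drawing, I see a short chain with a benzene ring on one end. C3 carries that ring, with the ester group in the para position, and N1 links C3 to C9. The formal plus charge sits on N1 and the formal minus charge on C9. C9 is joined to C5, C5 is double-bonded to C7, and C7 holds the methyl carbon C4. The hydrogen has to cross from one end of this chain to the other, and the chain has to reorganise to suit. C4-C7 rises to a double bond, C7-C5 drops to a single bond, C5-C9 rises to a double bond, and C3-N1 drops from a triple to a double bond.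

How stretched are the two bonds to H4 at the transition state? Has one of them moved on further than the other? Does the rest of the chain change with them? What charge does H4 carry on the way across?

For the progress of these bonds, by bond order is meant the Wiberg bond order in the IAO basis, by charge the IAO charge, at B3LYP-D3(BJ)/def2-SVP. The calculation finds a saddle point with a single imaginary frequency of 1060i cm-1. The two bonds to H4 come out at 1.45 Å for H4-C3 and 1.29 Å for H4-C4 at the transition state. H4-C3 has made 40% of its change in bond order, and H4-C4 has made 42% of its change in bond order. At the transition state, H4-C4 and H4-C3 are about equally far along. Between reactant and product, the saddle point is central, and the path runs in one stage.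

Along the chain, the optimised structure has a C4-C7 bond order of 1.25 at the transition state, a C7-C5 bond order of 1.57 and a C5-C9 bond order of 1.29. The link between C9 and N1, drawn single on both sides, shows a C9-N1 bond order of 1.43. As for the travelling atom, H4 carries a charge of 0.13 e on H4 at the reactant end of the path, then a charge of 0.12 e on H4 at the transition state. C3, where it is heading, has a charge of -0.05 e on C3 at the reactant end of the path, then a charge of 0.02 e on C3 at the transition state.

Now for the cost of the step: how high is the climb? For the energies, unless the sentence names something else, read every energy as electronic energy at PBE0-D3(BJ)/def2-TZVP on geometries from B3LYP-D3(BJ)/def2-SVP in the gas phase and every barrier as measured from the minimum at the reactant end of the path. Keeping the structures of the saddle point and of the minima on both sides as B3LYP-D3(BJ)/def2-SVP gave them, the barrier in electronic energy above the minimum at the reactant end of the path in the gas phase is 10.1 kcal/mol at B3LYP-D3(BJ)/def2-SVP, 12.5 kcal/mol at M06-2X/6-31G(d), 12.3 kcal/mol at ωB97X-D/6-311+G(d,p), 12.7 kcal/mol at ωB97X-D/def2-TZVP and 9.4 kcal/mol at PBE0-D3(BJ)/def2-TZVP. What does a solvent continuum do to the barrier? Going from the gas phase to the SMD (solvation model based on density) continuum model of acetonitrile at B3LYP-D3(BJ)/def2-SVP, in electronic energy, raises the barrier, counted from the reactant at its lowest located minimum, by 1.5 kcal/mol. And where does the step end? The path closes with a -20.0 kcal/mol reaction energy in electronic energy between the minima at the two ends of the path at PBE0-D3(BJ)/def2-TZVP//B3LYP-D3(BJ)/def2-SVP in the gas phase.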